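Which bonds must be made and broken between the labelled atoms in `C[C:9](=[CH2:2])[CH-:8][N+:1]#[C:3]c1cccc([N+](=O)[O-])c1>>C[C:9]1=[CH:8][N:1]=[C:3](c2cccc([N+](=O)[O-])c2)[CH2:2]1`? As drawn, from left to right, this step is a 1,5-electrocyclisation of a C-vinyl nitrile ylide. The one new bond is C3-C2, and the drawing has no bond that is gone: every link of the reactant stands in the product, some with a different multiplicity. C9-C2 drops to a single bond. C8-C9 rises to a double bond. C3-N1, a triple bond in the reactant, drops to a double bond. The reactant is an open chain with formal charges on two neighbouring atoms of its backbone: N1 is positive and C8 is negative. N1 stands between C8 and C3. C8 bears one hydrogen and is joined to C9, which bears a methyl group and ends the chain at C2, a methylene end with two hydrogens. C3, at the other end of the chain, bears a phenyl ring with a nitro group meta to C3. C3 and C2, the atoms of the new bond, are separated in the reactant by N1, C8 and C9. The product is a five-membered ring holding one nitrogen and four carbons, with two double bonds. Going round it, one meets N1, C3, C2, C9 and C8. The formal charges on N1 and C8 are absent from the product. One set of geometries, optimised at B3LYP-D3(BJ)/def2-SVP, serves both levels; by reaction energy is meant the difference between the reactant and the product, each at its lowest located minimum; electronic energies in the gas phase are used throughout. From B3LYP-D3(BJ)/def2-SVP to ωB97M-V/def2-TZVP this step's reaction energy goes from -45.6 kcal/mol to -52.4 kcal/mol, a shift of -6.8 kcal/mol. In this class, with 99 steps counted, the median shift is -8.9 kcal/mol, with eight of ten between -9.8 kcal/mol and -7.5 kcal/mol; this step is among those counted and lies over that span. On a further step of the class, the class's rule gives its reaction energy at ωB97M-V/def2-TZVP as the one at B3LYP-D3(BJ)/def2-SVP less 8.9 kcal/mol, allowing 1.4 kcal/mol, as far as that span reaches from the median; such a margin covers the move from one level to the other and says nothing of the error left at the second. Worked on this step, -45.6 kcal/mol less 8.9 kcal/mol makes -54.5 kcal/mol; the calculation at ωB97M-V/def2-TZVP has -52.4 kcal/mol, 2.1 kcal/mol away, outside the margin.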